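`C[C:7]1(C)OC(N)[C:4]1(O)[OH:2]`

Notes for later, on one ring-opening step. Four atoms, C7, C4, O2 and H2, make up the ring of the reacting atoms at the saddle point of this step: `C[C:7]1(C)OC(N)[C:4]1(O)[OH:2]>>C[CH:7](C)OC(N)[C:4](O)=[O:2]`. The steps of one class all share one pattern of changing bonds between the same elements; in this step a carbon-hydrogen bond forms, a carbon-carbon bond breaks, a hydrogen-oxygen bond breaks and a carbon-oxygen single bond becomes a double bond; the members are steps that start from one molecule, taken from two public data sets and computed anew. The class takes in which changing bonds share an atom and leaves out all else in a structure; in size the members go up to 10 non-hydrogen atoms.

The reactant is an oxetane, a four-membered ring of three carbons and one oxygen. Two of those carbons, C7 and C4, are bonded to each other. C7 carries two methyl groups and the ring oxygen. C4 carries two hydroxyl groups, and H2 is the hydrogen on O2 of one of them. Neither C7 nor C4 bears a hydrogen in the reactant. The third ring carbon links the ring oxygen to C4 and bears an amino group. Now the changes, all in the same step. C7-C4 breaks and the ring opens. O2-H2 breaks and C7-H2 forms. C4-O2 rises to a double bond. The product is an open chain. C4 is now the carbon of a carboxylic acid group, with O2 as its carbonyl oxygen. C7 now bears the former H2, and with its two methyl groups it makes an isopropyl group on an ether oxygen.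

Both barriers count from the minimum at the reactant end of the path, at B3LYP-D3(BJ)/def2-SVP in the gas phase, with geometries and harmonic frequencies of that level; in this class one molecule passes through the saddle point. Vibrations keep half a quantum each even at absolute zero: the zero-point energy; its change on the way to the saddle point goes into the barrier. For this step the calculation gives 64.8 kcal/mol in electronic energy and 61.0 kcal/mol with zero-point energy: its correction is -3.8 kcal/mol. Over 191 counted steps of the class: a median correction of -4.9 kcal/mol, -5.7 kcal/mol to -3.9 kcal/mol for four in five; this step's correction lies over that range. With 4.9 kcal/mol taken off, the electronic barrier met the barrier with zero-point energy within 1.0 kcal/mol in at least four of five counted steps; the same serves for a further step of the class. For this step the median correction gives 59.9 kcal/mol, the computed barrier 61.0 kcal/mol: a gap of 1.1 kcal/mol, outside the margin.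

How often such an estimate holds was counted on some computed cases of the class; for further cases it may hold less often.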